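Question: for `[CH-:8]=[NH2+:1].CNC(C)[CH2:4]C>>CNC(C)[CH:4](C)[CH2:8][NH2:1]`, say which bonds change, what the saddle point looks like, and how high the barrier is in each direction.

The answer begins with the drawn structures. In `[CH-:8]=[NH2+:1]` the carbon C8 carries one hydrogen and a formal negative charge, and it is drawn with a double bond to N1, an amino nitrogen with two hydrogens and a formal positive charge. In `CNC(C)[CH2:4]C` the carbon C4 is a methylene carbon. On one side it bears a methyl group; on the other it is bonded to a carbon that holds a methyl group and the methylamino group. H4 is one of the hydrogens on C4.

The product `CNC(C)[CH:4](C)[CH2:8][NH2:1]` is one molecule, and in it C8 stands between C4 and H4. Three bonds change as drawn: C4-H4 breaks, C4-C8 forms and C8-H4 forms. In the product N1 is a neutral amino nitrogen joined to C8 by a single bond, and both formal charges are gone. The three reacting atoms C4, H4 and C8 make up a ring of three atoms at the transition state.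

What remains open can be asked plainly. How long are the three changing bonds at the saddle point? How far has each come there? Does the new carbon-carbon bond keep up with the hydrogen shift?

On geometry, the calculation gives lengths of 1.18 Å for C8-H4 and 2.38 Å for C4-C8 and 1.50 Å for C4-H4 at the transition state. For the electronic picture, the charges are IAO charges and the bond orders are of Wiberg's kind, in the IAO basis, at B3LYP-D3(BJ)/def2-SVP on the data set's geometries. The calculation then gives a C8-H4 bond order of 0.69 at the transition state and a C4-H4 bond order of 0.26. For the carbon-carbon contact it gives a C4-C8 bond order of 0.49. As shares of change, C8-H4 has made 72% of its change in bond order, and C4-C8 has made 51% of its change in bond order. For the breaking bond, C4-H4 has made 73% of its change in bond order. On the hydrogen against the carbon-carbon bond: at the transition state, C8-H4 is further along than C4-C8. Likewise, at the transition state, C4-H4 is further along than C4-C8. What of the bond from C8 to nitrogen? The calculation gives a C8-N1 bond order of 1.36 at the transition state. On average, the three forming and breaking bonds have made 65% of their change in bond order on average, and by the calculation this is a late transition state.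

Now the energies, with their convention stated once: unless something else is named, an energy here is an electronic energy at B3LYP-D3/TZVP in the gas phase, and a barrier is counted from the separate reactants, each as the data set optimised it on its own. The RGD1 data set gives the energies, at B3LYP-D3/TZVP; ours, on the set's geometries, are the bond orders and charges, at B3LYP-D3(BJ)/def2-SVP; the set assigned the saddle point to this reaction with a trained classifier, and it reports no path followed from it at a DFT level. How high is the climb? The calculation gives a barrier in electronic energy at B3LYP-D3/TZVP in the gas phase (above the separate reactants, each as the data set optimised it on its own) that comes to 20.0 kcal/mol. How do the two sides compare? The calculation gives a -53.5 kcal/mol reaction energy in electronic energy at B3LYP-D3/TZVP in the gas phase (between the molecules of the two sides, each as the data set optimised it on its own). For the way back, the calculation gives a 73.5 kcal/mol reverse barrier in electronic energy at B3LYP-D3/TZVP in the gas phase (above the product as the data set optimised it on its own).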